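How high is the barrier of this step, and which number should I quote?

Start with the groups around the reacting atoms in what is drawn: `FC(F)[CH2:1][OH:9].Cc1ccc(/[CH:8]=[N:2]/C)cc1>>FC(F)[CH:1]=[O:9].Cc1ccc([CH2:8][NH:2]C)cc1`. C1 carries the difluoromethyl group, O9 and H1, and H9 sits on O9. C8 carries the methyl-bearing benzene ring and a double bond to N2, and N2 carries a methyl group. C1-H1 and O9-H9 break, while H1-C8 and H9-N2 form. C1-O9 rises to a double bond and C8-N2 drops to a single bond. As drawn, from left to right, this step is an uncatalysed transfer of two hydrogens from an alcohol to an imine.

Before any number, consider what the structures suggested to a forecaster. The forecaster reasoned that the difluoromethyl group would make H1 a poorer hydride and would raise the cost of the oxidation half. The forecaster reasoned that the ring would be lost as a conjugating partner and that the nitrogen methyl group would be no help. The forecaster concluded that saturating the carbon-nitrogen double bond should pay slightly less than making the fluorinated aldehyde costs, so that the step would be mildly uphill. The forecaster reasoned that nothing would assist the two neutral partners, and that both hydrogens should have to move at once. It argued that a poor hydride and an uphill balance should push the barrier further up.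

Now for the energies: the level is ωB97M-V/def2-TZVP//B3LYP-D3(BJ)/def2-SVP in the gas phase, the energies are given in electronic energy and a barrier is counted from the separated molecules, unless something else is named. The calculation finds a barrier of 29.7 kcal/mol in electronic energy above the separated molecules at ωB97M-V/def2-TZVP//B3LYP-D3(BJ)/def2-SVP in the gas phase. The blind forecast of 38.0 kcal/mol for the barrier in electronic energy above the separated molecules at ωB97M-V/def2-TZVP//B3LYP-D3(BJ)/def2-SVP in the gas phase was 8.3 kcal/mol too high.

Your question has more than one answer, and the zero of the count comes next. That zero can also sit at the complex that the two partners form. From there the saddle point stands at a barrier of 38.8 kcal/mol in electronic energy above the complex of the two partners at ωB97M-V/def2-TZVP//B3LYP-D3(BJ)/def2-SVP in the gas phase. Counted from the complex of the two partners the barrier in electronic energy at B3LYP-D3(BJ)/def2-SVP in the gas phase is 14.8 kcal/mol higher than counted from the separated molecules. The depth of the complex is no sharp number here: in a double-zeta basis close partners borrow each other's basis functions, and that lowers both the complex and the transition state by a few kcal/mol against the separated molecules.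

Now return to the separated molecules and change only the method. Keeping the structures of the saddle point and of the minima on both sides as B3LYP-D3(BJ)/def2-SVP gave them, the barrier in electronic energy above the separated molecules in the gas phase is 19.6 kcal/mol at B3LYP-D3(BJ)/def2-SVP, 30.7 kcal/mol at M06-2X/def2-TZVP, 23.4 kcal/mol at ωB97X-D/def2-SVP, 27.6 kcal/mol at ωB97X-D/def2-TZVP and 29.7 kcal/mol at ωB97M-V/def2-TZVP. Take the shifts one at a time. Set against B3LYP-D3(BJ)/def2-SVP, ωB97X-D/def2-SVP//B3LYP-D3(BJ)/def2-SVP raises the barrier, counted from the separated molecules, by 3.8 kcal/mol; both barriers are in electronic energy in the gas phase. Next, set against B3LYP-D3(BJ)/def2-SVP, ωB97X-D/def2-TZVP//B3LYP-D3(BJ)/def2-SVP raises the barrier, counted from the separated molecules, by 8.0 kcal/mol; both barriers are in electronic energy in the gas phase. Finally, set against B3LYP-D3(BJ)/def2-SVP, M06-2X/def2-TZVP//B3LYP-D3(BJ)/def2-SVP raises the barrier, counted from the separated molecules, by 11.1 kcal/mol; both barriers are in electronic energy in the gas phase.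

The medium comes last. The barrier, counted from the separated molecules, moves by 0.2 kcal/mol on the way from the gas phase into a conductor-like polarizable continuum model of acetonitrile, at B3LYP-D3(BJ)/def2-SVP, in electronic energy: the two values count as about the same, and the barrier, counted from the separated molecules, moves by 0.2 kcal/mol on the way from the gas phase into the SMD (solvation model based on density) continuum model of acetonitrile, at B3LYP-D3(BJ)/def2-SVP, in electronic energy: the two values count as about the same. For the other solvent, the barrier, counted from the separated molecules, moves by 0.2 kcal/mol on the way from the gas phase into a conductor-like polarizable continuum model of toluene, at B3LYP-D3(BJ)/def2-SVP, in electronic energy: the two values count as about the same, and the barrier, counted from the separated molecules, moves by 0.3 kcal/mol on the way from the gas phase into the SMD (solvation model based on density) continuum model of toluene, at B3LYP-D3(BJ)/def2-SVP, in electronic energy: the two values count as about the same.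

That leaves the place where the step leads. The path ends at a reaction energy of 9.0 kcal/mol in electronic energy between the minima at the two ends of the path at ωB97M-V/def2-TZVP//B3LYP-D3(BJ)/def2-SVP in the gas phase. The same two minima carry a reaction energy of 12.4 kcal/mol in electronic energy between the minima at the two ends of the path at B3LYP-D3(BJ)/def2-SVP in the gas phase. A third count gives a reaction energy of 7.1 kcal/mol in electronic energy between the separate, relaxed molecules of the two sides at ωB97M-V/def2-TZVP//B3LYP-D3(BJ)/def2-SVP in the gas phase. The blind forecast of 5.0 kcal/mol for the reaction energy in electronic energy between the separate, relaxed molecules of the two sides at ωB97M-V/def2-TZVP//B3LYP-D3(BJ)/def2-SVP in the gas phase was 2.1 kcal/mol too low.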